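How high is the barrier when the two aromatic rings of a substituted aryl pyrazole swing past each other through a common plane? The answer starts from the drawing. `COc1c(c(OC)cc(C(c2[c:1]([NH2:8])[n:9](-[c:5]3[cH:2]ccc[c:6]3[Br:4])[n:7]c2)=O)c1)OC` Three parts can be read from it. At the centre sits a pyrazole ring, a five-membered ring holding the adjacent nitrogens N7 and N9 and the carbon C1 bonded to N9. A ketone on the ring carbon next to C1 links the pyrazole to a benzene ring with three methoxy groups side by side. N9 carries the second benzene ring through the bond N9-C5, and that ring holds the atoms C2 and C6 on either side of C5. Start and end carry the same bonds and share one drawing, and the motion concerns the orientation of the ring on N9 relative to the pyrazole ring. The origin of both geometries and energies is a neural network potential named OrbMol v2. The motion can be stated in one line. The step is a rotation about the bond that joins two aromatic rings, by way of the flat form. Four atoms flank the bond N9-C5 and deserve a look first. Next to the axis, C1 bears an amino group, N7 is bare, C6 bears a bromine and C2 bears a hydrogen. The drawing leaves several matters open. How far from a common plane do the rings stand at the two ends of the motion? Which flanking atoms meet on each edge as the rings pass, and how tight do those contacts become? Does the bond N9-C5 or the angle at N9 respond? What does the passage cost, and does either end lie lower than the other? The geometry comes first. The angle between the two ring planes moves from about 75° through 8° in the transition state to about 70°. At the saddle point C1 faces C2 and N7 faces C6. A second flat form, C1 beside C6, was left out. Two contacts mark the edges of this passage. On the edge where C1 faces C2, the closest contact at the saddle point is H8···H2 at 1.77 Å; where N7 passes C6, the nearest approach is N7···Br4 at 2.90 Å. The torsion angle C1-N9-C5-C6 is 170° at the transition state. The angle N7-N9-C5 is 120° in the form it leaves, 119° at the saddle and 120° in the form it reaches. N9-C5 is 1.43 Å at the saddle point, against 1.42 Å in the form it leaves and 1.42 Å in the form it reaches. The energies come next. Energies are gas-phase electronic energy, counted from the first minimum, except where stated. The passage through the transition state carries a barrier of 14.2 kcal/mol in electronic energy. A single starting conformer stands behind the barrier. With thermal terms included, the same step carries 15.4 kcal/mol as the free energy of activation at 298 K (low modes after Grimme). The potential approximates ωB97M-V in def2-TZVPD. For the two ends of the motion, the balance reads as follows. End minus start is 0.0 kcal/mol in electronic energy, too little to call one the lower; the free energy of the step at 298 K comes to -0.1 kcal/mol.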